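In `C=C(C(=O)CC)/[CH:6]=[CH:3]\[CH:5]=[CH:2]/[CH3:4]>>C=C(C(=O)CC)[CH2:6]/[CH:3]=[CH:5]\[CH:2]=[CH2:4]`, the H4-C4 bond has to break and the H4-C6 bond has to form. H4 starts on C4, the methyl carbon at one end of the five-carbon chain C4, C2, C5, C3, C6, and ends on C6, the carbon at the other end. C6 is bonded to the carbon that bears the methylene end and the ketone group, and this part of the molecule is drawn alike on both sides. Along the chain the drawn bonds change as well: C4-C2 and C5-C3 each rise to a double bond, and C2-C5 and C3-C6 each drop to a single bond. The step drawn here, read from left to right, is a [1,5]-sigmatropic hydrogen shift. How high is the saddle point between the two structures? From which point on the energy scale is that height counted? How far does the number move when the same geometries are taken to other levels, or when a continuum medium is added? And where does the step end?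

For the numbers that come next, unless something else is named, barriers are counted from the reactant at its lowest located minimum and given in electronic energy, in the gas phase, at ωB97M-V/def2-TZVP//B3LYP-D3(BJ)/def2-SVP. Counted in this way, the step carries a 39.3 kcal/mol barrier at ωB97M-V/def2-TZVP//B3LYP-D3(BJ)/def2-SVP in the gas phase, in electronic energy, above the reactant at its lowest located minimum. The path also has a minimum at its reactant end, and that minimum is a starting point of its own. From there, the calculation has a 37.3 kcal/mol barrier at ωB97M-V/def2-TZVP//B3LYP-D3(BJ)/def2-SVP in the gas phase, in electronic energy, above the minimum at the reactant end of the path.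

The next question is the level. The saddle point and both minima stay as they are, and only the energy evaluation changes. The barrier in electronic energy above the reactant at its lowest located minimum in the gas phase, always with the saddle point and the minima on both sides as optimised at B3LYP-D3(BJ)/def2-SVP, comes to 36.5 kcal/mol at B3LYP-D3(BJ)/def2-SVP, 40.8 kcal/mol at B3LYP/6-31G(d), 34.7 kcal/mol at PBE0-D3(BJ)/def2-SVP, 35.4 kcal/mol at PBE0-D3(BJ)/def2-TZVP and 39.3 kcal/mol at ωB97M-V/def2-TZVP. Each value can now be set against the level of the geometry itself. In electronic energy in the gas phase, the change from B3LYP-D3(BJ)/def2-SVP to B3LYP/6-31G(d)//B3LYP-D3(BJ)/def2-SVP raises the barrier, counted from the reactant at its lowest located minimum, by 4.3 kcal/mol. Next, in electronic energy in the gas phase, the change from B3LYP-D3(BJ)/def2-SVP to PBE0-D3(BJ)/def2-SVP//B3LYP-D3(BJ)/def2-SVP lowers the barrier, counted from the reactant at its lowest located minimum, by 1.8 kcal/mol. Then, in electronic energy in the gas phase, the change from B3LYP-D3(BJ)/def2-SVP to PBE0-D3(BJ)/def2-TZVP//B3LYP-D3(BJ)/def2-SVP lowers the barrier, counted from the reactant at its lowest located minimum, by 1.1 kcal/mol.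

Continuum media come last, two models for each of two solvents. Going from the gas phase to a conductor-like polarizable continuum model of acetonitrile at B3LYP-D3(BJ)/def2-SVP, in electronic energy, moves the barrier, counted from the reactant at its lowest located minimum, by 0.4 kcal/mol: the two values count as about the same. Next, going from the gas phase to the SMD (solvation model based on density) continuum model of acetonitrile at B3LYP-D3(BJ)/def2-SVP, in electronic energy, moves the barrier, counted from the reactant at its lowest located minimum, by 0.6 kcal/mol: the two values count as about the same. Then, going from the gas phase to a conductor-like polarizable continuum model of toluene at B3LYP-D3(BJ)/def2-SVP, in electronic energy, moves the barrier, counted from the reactant at its lowest located minimum, by 0.3 kcal/mol: the two values count as about the same. Finally, going from the gas phase to the SMD (solvation model based on density) continuum model of toluene at B3LYP-D3(BJ)/def2-SVP, in electronic energy, moves the barrier, counted from the reactant at its lowest located minimum, by 0.5 kcal/mol: the two values count as about the same.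

Where does the step lead? The path shows a reaction energy of 2.7 kcal/mol at B3LYP-D3(BJ)/def2-SVP in the gas phase, in electronic energy, between the minima at the two ends of the path. The step has a reaction energy of 0.7 kcal/mol at ωB97M-V/def2-TZVP//B3LYP-D3(BJ)/def2-SVP in the gas phase, in electronic energy, between the minima at the two ends of the path.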